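For the step `C/[CH:7]=[N+:9](/C)[O-:6].O=C(C(F)(F)F)[C:5]1=[CH:4]CCC1>>C[C@H:7]1[N:9](C)[O:6][C@@:5]2(C(=O)C(F)(F)F)CCC[C@@H:4]12`, how high is the barrier, and how far does that number differ from one level of theory to the next?

Two bonds have to be made, C7-C4 and O6-C5. C7-N9 drops to a single bond, and C4-C5 drops to a single bond. In the first reactant, C7 carries a methyl group and a hydrogen, N9 bears the formal positive charge and a methyl group, and O6 bears the formal negative charge. The second reactant is a five-membered carbon ring with a trifluoroacetyl group on one alkene carbon. That group stands on C5, and C4 carries a hydrogen. In the product, a new ring runs through C7, N9, O6, C5 and C4.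

As drawn, from left to right, this step is a 1,3-dipolar cycloaddition of a nitrone to an alkene. The group on the reacting carbon of the ring sits under the dipole's middle atom, and the ring that holds the reacting double bond points away from that atom. At the saddle point the shape is s-cis: the oxygen of the non-reacting carbonyl group on C5 stands on the same side of its bond to C5 as the double bond C4-C5.

The saddle point and the minima on both sides were optimised at B3LYP-D3(BJ)/def2-SVP, and each further level in this answer is a single point on those geometries. What barrier does each level give? What reaction energy? And how large is each shift against the geometry's own level?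

Unless the sentence names something else, read every energy as electronic energy at B3LYP-D3(BJ)/def2-SVP in the gas phase and every barrier as measured from the separated molecules. For the saddle point, the geometry's own level yields a 3.7 kcal/mol barrier at B3LYP-D3(BJ)/def2-SVP in the gas phase, in electronic energy, above the separated molecules.

Now the single points, taken functional by functional and, within each, basis set by basis set. The first gives a 10.3 kcal/mol barrier at M06-2X/6-311+G(d,p)//B3LYP-D3(BJ)/def2-SVP in the gas phase, in electronic energy, above the separated molecules. The second gives a 13.5 kcal/mol barrier at M06-2X/def2-TZVP//B3LYP-D3(BJ)/def2-SVP in the gas phase, in electronic energy, above the separated molecules. The third arrives at a 9.9 kcal/mol barrier at PBE0-D3(BJ)/def2-TZVP//B3LYP-D3(BJ)/def2-SVP in the gas phase, in electronic energy, above the separated molecules. Next comes a 5.8 kcal/mol barrier at ωB97X-D/def2-SVP//B3LYP-D3(BJ)/def2-SVP in the gas phase, in electronic energy, above the separated molecules. The last single point returns a 13.6 kcal/mol barrier at ωB97X-D/def2-TZVP//B3LYP-D3(BJ)/def2-SVP in the gas phase, in electronic energy, above the separated molecules.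

What do the two ends of the step give, in the same order? The geometry's own level yields a reaction energy of -25.1 kcal/mol at B3LYP-D3(BJ)/def2-SVP in the gas phase, in electronic energy, between the separate, relaxed molecules of the two sides. The first single point gives a reaction energy of -28.8 kcal/mol at M06-2X/6-311+G(d,p)//B3LYP-D3(BJ)/def2-SVP in the gas phase, in electronic energy, between the separate, relaxed molecules of the two sides. The second gives a reaction energy of -25.9 kcal/mol at M06-2X/def2-TZVP//B3LYP-D3(BJ)/def2-SVP in the gas phase, in electronic energy, between the separate, relaxed molecules of the two sides. The third arrives at a reaction energy of -23.8 kcal/mol at PBE0-D3(BJ)/def2-TZVP//B3LYP-D3(BJ)/def2-SVP in the gas phase, in electronic energy, between the separate, relaxed molecules of the two sides. Next comes a reaction energy of -32.4 kcal/mol at ωB97X-D/def2-SVP//B3LYP-D3(BJ)/def2-SVP in the gas phase, in electronic energy, between the separate, relaxed molecules of the two sides. The last single point returns a reaction energy of -24.0 kcal/mol at ωB97X-D/def2-TZVP//B3LYP-D3(BJ)/def2-SVP in the gas phase, in electronic energy, between the separate, relaxed molecules of the two sides.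

How large is each shift of the barrier, again in the same order? For the first single point, with B3LYP-D3(BJ)/def2-SVP as the reference, M06-2X/6-311+G(d,p)//B3LYP-D3(BJ)/def2-SVP gives a barrier, counted from the separated molecules, that is 6.6 kcal/mol higher, in electronic energy in the gas phase. For the second, with B3LYP-D3(BJ)/def2-SVP as the reference, M06-2X/def2-TZVP//B3LYP-D3(BJ)/def2-SVP gives a barrier, counted from the separated molecules, that is 9.8 kcal/mol higher, in electronic energy in the gas phase. For the third, with B3LYP-D3(BJ)/def2-SVP as the reference, PBE0-D3(BJ)/def2-TZVP//B3LYP-D3(BJ)/def2-SVP gives a barrier, counted from the separated molecules, that is 6.2 kcal/mol higher, in electronic energy in the gas phase. For the fourth, with B3LYP-D3(BJ)/def2-SVP as the reference, ωB97X-D/def2-SVP//B3LYP-D3(BJ)/def2-SVP gives a barrier, counted from the separated molecules, that is 2.1 kcal/mol higher, in electronic energy in the gas phase. For the fifth, with B3LYP-D3(BJ)/def2-SVP as the reference, ωB97X-D/def2-TZVP//B3LYP-D3(BJ)/def2-SVP gives a barrier, counted from the separated molecules, that is 9.9 kcal/mol higher, in electronic energy in the gas phase.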